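For `C=[C:3]([C:8](O)=[O:4])[CH:7](O)O>>C=[C:3]=[C:8](O)[O:4][CH:7](O)O`, what does it take to make C7-O4 and break C7-C3, and how far is the barrier of this step corrected? Sorted by what happens to the bonds, this step stands with steps that start from one molecule, from two public data sets, recomputed at one level, in which likewise a carbon-oxygen bond forms, a carbon-carbon bond breaks, a carbon-carbon single bond becomes a double bond and a carbon-oxygen double bond becomes a single bond. Of a structure only the changing bonds, and which of them have an atom in common, decide on membership; 10 non-hydrogen atoms is the largest member's size.

The reactant `C=[C:3]([C:8](=[O:4])O)[CH:7](O)O` is an open chain built on C3. C3 carries three carbon neighbours: a methylene end bound by a double bond, the carboxylic acid carbon C8, and C7. C8 bears a hydroxyl group and the carbonyl oxygen O4. C7 bears two hydroxyl groups and one hydrogen, and C3 is its only link to the rest of the molecule. As drawn, C7 and O4 stand at the two ends of the chain C7, C3, C8, O4. In the step, C7-O4 forms and C7-C3 breaks, which gives C7 a new partner, O4 in place of C3. C8-C3 rises to a double bond and C8-O4 drops to a single bond. At the saddle point the reacting atoms C7, C3, C8 and O4 form a ring of four atoms. The product `C=[C:3]=[C:8](O)[O:4][CH:7](O)O` is new in two places: C3 bears two double bonds, one to the methylene end and one to C8, which makes an allene unit, and O4 bridges C8 and C7. C8 bears its hydroxyl group and O4; C7 bears O4, two hydroxyl groups and one hydrogen.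

One level throughout, B3LYP-D3(BJ)/def2-SVP, gas phase, geometries and harmonic frequencies included; in this class one molecule passes through the saddle point; each barrier is taken from the minimum at the reactant end of the path. No vibration is ever at rest; what all of them keep at absolute zero is the zero-point energy, and its change enters the barrier. In electronic energy the barrier is 73.5 kcal/mol, with zero-point energy 69.3 kcal/mol: this step's correction comes to -4.2 kcal/mol. Counted over 244 of the class's steps, the correction has a median of -2.4 kcal/mol; the middle four fifths reach from -3.3 kcal/mol to -1.3 kcal/mol; the step told here lies under that range. For a further step of the class: its electronic barrier less 2.4 kcal/mol, margin 1.1 kcal/mol: enough in at least four of five counted steps. Tried on this step: 73.5 kcal/mol with 2.4 kcal/mol taken off comes to 71.1 kcal/mol; the calculation gives 69.3 kcal/mol: 1.8 kcal/mol off, outside the margin.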